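Let us start with what the forecaster could see: the structures, the bonds that change, the level and the medium. It could see no number from the calculation, neither an energy nor a distance. We put the step on the board: `O=[c:4]1[o:6][n:8][c:5](-[c:7]2ccc(Oc3ccccc3)o2)[o:1]1>>O=[C:4]=[O:6].c1ccc(Oc2cc[c:7]([N:8]=[C:5]=[O:1])o2)cc1`.

As drawn, from left to right, this step is a loss of carbon dioxide from a dioxazolone to an isocyanate (the Lossen type).

Let us read the drawing slowly. The ring of the reactant holds five atoms: two carbons, two oxygens and one nitrogen. C4 carries the carbonyl oxygen outside the ring, and C5 carries the furan ring through C7. That furan ring bears a phenoxy group on its far side. As drawn, C7-N8 forms, while C7-C5, N8-O6 and C4-O1 break. C4 leaves with O6 as carbon dioxide, and N8, C5 and O1 stay with C7 in the isocyanate.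

The forecaster pictured one motion in which the ring opens and C7 slides from C5 to N8. The forecaster reasoned that N8-O6 would lead as the weakest bond of the ring. It reasoned that C4 would still be bound to O6 at that stage, so that C4-O1 would be only partly stretched. C7-C5 should also be stretched, with C7 leaning toward N8. The forecaster judged that one leading bond and two trailing ones would make the transition state central. The forecaster reasoned that an electron-rich furan ring should stabilise a carbon spread over two centres. It thought that the phenoxy group should feed still more density into that ring. It concluded that migration would be easier than for a plain phenyl group.

Now we go to the calculation, and we begin with the bond that the furan carbon has to leave. The computed geometries take us from C7-C5 at 1.44 Å at the reactant end of the path to C7-C5 at 1.48 Å at the transition state. The forecast of 1.75 Å for C7-C5 is 0.27 Å longer than the calculated value.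

Next comes the ring bond on the carbon that departs with carbon dioxide. Here the calculation has C4-O1 at 1.38 Å at the reactant end of the path and C4-O1 at 1.89 Å at the transition state. The forecast of 1.55 Å for C4-O1 is 0.34 Å shorter than the calculated value.

We write the other two bonds beside these. The ring's nitrogen-oxygen bond goes from N8-O6 at 1.41 Å at the reactant end of the path to N8-O6 at 1.96 Å at the transition state. For the bond that forms, the optimised structures give C7-N8 at 2.06 Å and C7-N8 at 1.36 Å at the product end of the path.

Distances are one measure, and we now want a second one for the same structures. The charges are IAO charges and the bond orders are of Wiberg's kind, in the IAO basis, at B3LYP-D3(BJ)/def2-SVP. On the board go N8-O6 with a bond order of 0.35 at the transition state and C4-O1 with a bond order of 0.35. Beside them we write C5-O1 with a bond order of 1.40 and O6-C4 with a bond order of 1.59.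

How far has each changing bond come? N8-O6 has made 65% of its change in bond order, and C4-O1 has made 64% of its change in bond order. On the furan side, C7-N8 has made 21% of its change in bond order, and C7-C5 has made 17% of its change in bond order. The four forming and breaking bonds have made 42% of their change in bond order on average. The blind forecast that the transition state would be central holds: this is a central transition state.

Let us look at the sequence along the path. Along the path C4-O1 and N8-O6 change together. Along the path C7-C5 lags behind N8-O6. Along the path the bonds change in one stage.

The two oxygens that lose a ring bond are worth a glance, each with its value in the reactant beside its value at the saddle. For the oxygen going off with C4, we note O6 with a charge of -0.21 e at the reactant end of the path and O6 with a charge of -0.34 e at the transition state. For the oxygen staying with C5, we note O1 with a charge of -0.29 e at the reactant end of the path and O1 with a charge of -0.43 e at the transition state.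

That leaves the energies, and we fix the convention first: unless something else is named, an energy here is an electronic energy at ωB97X-D/def2-TZVP on geometries from B3LYP-D3(BJ)/def2-SVP in the gas phase and a barrier is counted from the minimum at the reactant end of the path. For the step as a whole we have a reaction energy that comes to -47.5 kcal/mol between the minima at the two ends of the path, in electronic energy at ωB97X-D/def2-TZVP//B3LYP-D3(BJ)/def2-SVP in the gas phase. The climb to the saddle comes out as a 42.6 kcal/mol barrier above the minimum at the reactant end of the path, in electronic energy at ωB97X-D/def2-TZVP//B3LYP-D3(BJ)/def2-SVP in the gas phase. The blind forecast of 32.0 kcal/mol for the barrier in electronic energy above the minimum at the reactant end of the path at ωB97X-D/def2-TZVP//B3LYP-D3(BJ)/def2-SVP in the gas phase lies 10.6 kcal/mol under the calculated value.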